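Both paths start from the same two molecules, the diazo compound `C[CH:6]=[N+:8]=[N-:5]` and the alkyne `CC(C)C[C:1]#[CH:7]`. In the first, C6 carries a methyl group and a hydrogen, N8 stands in the middle with a formal positive charge, and N5 stands at the end with a formal negative charge. In the second, C1 carries the branched alkyl chain and C7 carries a hydrogen.

Each path joins the two ends of the chain C6, N8, N5 to the two carbons of the triple bond. Two bonds form, and a ring of five atoms closes. On each path C6-N8 drops to a single bond, the bond between C1 and C7 is drawn double in the product, and C6 is a drawn stereocentre.

The fork lies in which end meets which carbon. On the substituted carbon at carbon path, drawn as `C[CH:6]=[N+:8]=[N-:5].CC(C)C[C:1]#[CH:7]>>CC(C)C[C:1]1=[CH:7][N:5]=[N:8][C@H:6]1C`, C6-C1 forms and N5-C7 forms. The product is `CC(C)CC1=CN=N[C@H]1C`, with the alkyl chain and the methyl group on neighbouring ring atoms. On the substituted carbon at nitrogen path, drawn as `C[CH:6]=[N+:8]=[N-:5].CC(C)C[C:1]#[CH:7]>>CC(C)C[C:1]1=[CH:7][C@@H:6](C)[N:8]=[N:5]1`, C6-C7 forms and N5-C1 forms. The product is `CC(C)C[C:1]1=[CH:7][C@@H:6](C)[N:8]=[N:5]1`, where C1 is bonded to N5 and C7 stands between C1 and C6. The names of the paths say what meets C1: carbon C6 on one, nitrogen N5 on the other.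

Two questions stand open. How far have the new bonds come at each transition state? And how high does each transition state stand?

By bond order is meant the Wiberg bond order in the IAO basis, at B3LYP-D3(BJ)/def2-SVP. Take the substituted carbon at carbon path. In the calculation, C6-C1 stands at 29% of its change in bond order at the transition state of the substituted carbon at carbon path, and N5-C7 stands at 23% of its change in bond order.

Now the substituted carbon at nitrogen path. Here the partners across the ring are swapped: C6-C7 stands at 29% of its change in bond order at the transition state of the substituted carbon at nitrogen path, and N5-C1 stands at 21% of its change in bond order.

That leaves the height of the two saddle points. What follows is electronic energy at ωB97M-V/def2-TZVP on geometries from B3LYP-D3(BJ)/def2-SVP in the gas phase, with each barrier counted from the separated molecules, wherever nothing else is named. Set side by side, from the substituted carbon at nitrogen path to the substituted carbon at carbon path the barrier in electronic energy above the separated molecules at ωB97M-V/def2-TZVP//B3LYP-D3(BJ)/def2-SVP in the gas phase goes up by 1.2 kcal/mol, from 14.8 kcal/mol to 16.0 kcal/mol. Between the two paths computed, the verdict is plain: the substituted carbon at nitrogen path is favoured over the substituted carbon at carbon path, of the paths computed.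

What sets the two transition states apart? One place to look is the pair of forming bonds on each path, taken as a mean. The calculation has it that the mean share of their change in bond order that the two forming bonds have made at the transition state of the substituted carbon at nitrogen path, 25%, and that at the transition state of the substituted carbon at carbon path, 26%, are about the same.

Where do the saddle points stand along their paths? The transition state is early in both paths.

How evenly do the two forming bonds share the change on each path? That is the question a synchronicity answers, with one figure for each saddle point: the synchronicity at the transition state of the substituted carbon at nitrogen path, 0.83, is smaller than that at the transition state of the substituted carbon at carbon path, 0.89.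

What about the two rings at the end of the paths, each measured against the starting molecules? For these products, the reaction energy in electronic energy between the separate, relaxed molecules of the two sides at ωB97M-V/def2-TZVP//B3LYP-D3(BJ)/def2-SVP in the gas phase on the substituted carbon at nitrogen path, -59.2 kcal/mol, and that on the substituted carbon at carbon path, -58.3 kcal/mol, are about the same.

One further look remains, at the two barriers from the method that supplied the geometries. There, the barrier in electronic energy above the separated molecules at B3LYP-D3(BJ)/def2-SVP in the gas phase on the substituted carbon at nitrogen path, 11.7 kcal/mol, is lower than that on the substituted carbon at carbon path, 13.0 kcal/mol.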